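Student: If I see only the drawn structures of this fragmentation, how high a barrier and what kind of transition state does a forecast arrive at, and what does the calculation say?

Let us begin with what the forecaster could see, and what not. It saw the reactant `C[C:5](C)([N:7]=O)[CH:2](N)[CH3:9]` and the two products, `C[C:5](C)=[CH:2]N` and `O=[N:7][CH3:9]`. It was also told which bonds change, and it saw no number of the calculation. In the reactant, C5 carries two methyl groups and the nitroso nitrogen N7. Its neighbour C2 carries the amino group and the methyl carbon C9. Between reactant and products C9-N7 forms, C2-C9 breaks, C5-N7 breaks, and C5-C2 rises to a double bond. The reacting atoms C5, C2, C9 and N7 form a ring of four atoms at the transition state.

Now the reasoning. The forecaster reasoned that handing a methyl group from one atom to another in a four-centre arrangement would be costly, with poor overlap at the carbon. It therefore expected a barrier of the very high kind. The forecaster thought that two features should bring this estimate down. The bond from a tertiary carbon to a nitroso nitrogen was thought to be weak, so C5-N7 should stretch easily. The forecaster argued that the lone pair of the amino group could support C2 as the methyl group departs. The forecaster pictured a nitroso group largely detached from C5 at the transition state, and it expected C2-C9 to be strongly stretched as well. With both breaking bonds elongated, the forecaster judged that the transition state would be late.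

The RGD1 data set gives the saddle point and the energies: electronic energies at B3LYP-D3/TZVP in the gas phase, each side as the set optimised it, each molecule on its own. Ours, on the set's geometries, are the bond orders (Wiberg, IAO basis) and the IAO charges, at B3LYP-D3(BJ)/def2-SVP. The set assigned the saddle point to this reaction with a trained classifier, and it reports no path followed from it at a DFT level.

We take the geometry at the saddle point, bond by bond. For the methyl carbon and the carbon it belongs to in the reactant, the optimised structure has a C2-C9 distance of 2.29 Å at the transition state. On this length, the forecast of 2.20 Å for C2-C9 came out 0.09 Å too short, which counts as a hit. The new contact of the methyl carbon appears as a C9-N7 distance of 2.05 Å. Next is the bond that ties the nitroso group to C5, and here the calculation finds a C5-N7 distance of 1.65 Å. The forecast of 2.60 Å for C5-N7 came out 0.95 Å too long.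

The bond orders speak to the same two breaking bonds: the bond order of C5-N7 at the transition state, 0.74, is larger than that of C2-C9, 0.33. Expressed as shares of change, C2-C9 has made 67% of its change in bond order at the transition state, and C5-N7 has made 21% of its change in bond order. For the forming bond, C9-N7 has made 45% of its change in bond order. Over all three, the three forming and breaking bonds have made 44% of their change in bond order on average. As to the look of the transition state, the blind forecast that the transition state would be late does not hold: the saddle point is central.

The energies come last. The two products stand at an 18.9 kcal/mol reaction energy. For the way back there is a 34.3 kcal/mol reverse barrier above the separate products. In the forward direction the computed energies give a barrier of 53.2 kcal/mol above the reactant. Concerning that height, the blind forecast of 85.0 kcal/mol for the barrier came out 31.8 kcal/mol too high.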